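`CO[C:9]([O:8][CH2:4][C:5](OC(C)(C)C)=[CH2:6])=[S:2]`

S2-C6 forms and O8-C4 breaks. The step as drawn is `CO[C:9]([O:8][CH2:4][C:5](OC(C)(C)C)=[CH2:6])=[S:2]>>CO[C:9](=[O:8])[S:2][CH2:6][C:5](OC(C)(C)C)=[CH2:4]`. As drawn, from left to right, this step is a [3,3] rearrangement of an O-allylic thiono compound to the S-allylic thiolo compound, drawn as one step. In the reactant, C9 bears a methoxy group, a double bond to the sulfur S2 and a single bond to O8. O8 is bonded to the methylene carbon C4, and C4 is joined to C5. C5 carries a tert-butoxy group through its oxygen and a double bond to the methylene end C6. At C9, C9-O8 rises to a double bond and S2-C9 drops to a single bond. In the three-carbon chain, C4-C5 rises to a double bond and C5-C6 drops to a single bond. The product has O8 as the carbonyl oxygen on C9, S2 bonded to C9 and to the methylene carbon C6, and C4 as the methylene end on C5, the carbon with the tert-butoxy group. Every barrier is taken from the reactant at its lowest located minimum; the structures are the gas-phase ones throughout, and a solvent model is laid on them in single-point calculations; the barriers told here are electronic energies, all at B3LYP-D3(BJ)/def2-SVP. This step's numbers are for its chair transition state. This step's barrier is 28.1 kcal/mol in the gas phase and 26.7 kcal/mol in a conductor-like polarizable continuum model of acetonitrile; that makes a shift of -1.4 kcal/mol. Taking the 367 counted steps of the class together, the shift of the barrier has -1.6 kcal/mol as its median and -2.5 kcal/mol to -0.5 kcal/mol as the span of eight in ten; this step belongs to those counted and lies within that span. Turning to a further step of this class, the barrier in the conductor-like model of acetonitrile is estimated as the one in the gas phase less 1.6 kcal/mol, in most cases within 1.1 kcal/mol, the span's greatest distance from the median; the margin is as wide as the shift scatters in the class and says nothing of a model's accuracy; at 1.1 kcal/mol the margin is over half of the median's 1.6 kcal/mol: the rule says which way the barrier shifts rather than how far. This step's barrier by the rule is 28.1 kcal/mol less 1.6 kcal/mol, which is 26.5 kcal/mol; in the conductor-like model of acetonitrile the calculation finds 26.7 kcal/mol; the two lie 0.2 kcal/mol apart, inside the margin; the barrier in the gas phase, left as it is, lies 1.4 kcal/mol from the value computed in the conductor-like model of acetonitrile.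

How often such an estimate holds was counted on some computed cases of the class; for further cases it may hold less often.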